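In the two reactions `CC(=O)[CH:2]=[N+:8]=[N-:7].CC[C:4]#[C:5]C>>CC[C:4]1=[C:5](C)[C@H:2](C(C)=O)[N:8]=[N:7]1` and `CC(=O)[CH:2]=[N+:8]=[N-:7].CO[C:4]#[C:5]C>>CO[C:4]1=[C:5](C)[C@H:2](C(C)=O)[N:8]=[N:7]1`, the diazo carbon C2 carries an acetyl group and the alkyne carbon C5 carries a methyl group. The two cases differ at one place: C4, the other alkyne carbon, bears an ethyl group in the ethyl member and a methoxy group in the methoxy member. Two bonds form, C2-C5 and N7-C4, and the varied group stands directly on an atom that gains a bond. In the drawn product the ring has five atoms, C2 is saturated, and C4 and C5 are joined by a double bond, as are N7 and N8.

From these structures the forecaster reasoned that the acetyl group would pull electron density out of the dipole. It reasoned that N7 would then accept electrons, while C2 would remain the electron-rich end. The forecaster argued that an ethyl group on C4 would barely polarize the triple bond. A methoxy group should polarize it strongly, and C4 should become electron-poor while C5 should become the nucleophilic end. The forecaster reasoned that this path would then send the nucleophilic C5 toward the nucleophilic C2 and the electron-poor C4 toward the accepting N7. It expected this mismatch of polarity to outweigh the oxygen donor. The forecaster expected the ethyl member to have the lower barrier and guessed a size for the gap.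

Unless something else is named, an energy here is an electronic energy at ωB97M-V/def2-TZVP on geometries from B3LYP-D3(BJ)/def2-SVP in the gas phase and a barrier is counted from the separated molecules. The blind forecast that the ethyl member would have the lower barrier holds: the barrier in electronic energy above the separated molecules at ωB97M-V/def2-TZVP//B3LYP-D3(BJ)/def2-SVP in the gas phase for the ethyl member, 20.2 kcal/mol, is lower than that for the methoxy member, 21.4 kcal/mol. On the size of the gap, the blind forecast of 2.0 kcal/mol for the gap by which the ethyl member would lie below the other, both barriers taken in electronic energy above the separated molecules at ωB97M-V/def2-TZVP//B3LYP-D3(BJ)/def2-SVP in the gas phase, came out 0.8 kcal/mol too large, which counts as a hit. In the calculation, the barrier in electronic energy above the separated molecules at ωB97M-V/def2-TZVP//B3LYP-D3(BJ)/def2-SVP in the gas phase of the methoxy member lies 1.2 kcal/mol above that of the ethyl member. For comparison, the barrier in electronic energy above the separated molecules at B3LYP-D3(BJ)/def2-SVP in the gas phase for the ethyl member, 16.1 kcal/mol, and that for the methoxy member, 16.5 kcal/mol, are about the same. At the end of each path stands the ring as drawn, and the reaction energy in electronic energy between the separate, relaxed molecules of the two sides at ωB97M-V/def2-TZVP//B3LYP-D3(BJ)/def2-SVP in the gas phase for the ethyl member, -48.9 kcal/mol, is higher than that for the methoxy member, -59.1 kcal/mol.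

Now to the transition state of each member. Charges are IAO charges and bond orders are Wiberg bond orders in the IAO basis, at B3LYP-D3(BJ)/def2-SVP. The transition state is early in both members. The two bonds to look at are N7-C4, on the carbon with the varied group, and then C2-C5. C2-C5 and N7-C4 are about equally far along at the transition state of the ethyl member. The two members are about the same in the share of its change in bond order that C2-C5 has made, the share of its change in bond order that N7-C4 has made and the charge on C2, all at the transition state.

At C4, the atom that bears the varied group, the charge on C4 at the transition state of the methoxy member, 0.08 e, is more positive than that at the transition state of the ethyl member, -0.07 e. On N7, its partner in the forming bond, the calculation has -0.08 e on N7 at the transition state of the ethyl member and -0.10 e on N7 at the transition state of the methoxy member. At C5, the charge on C5 at the transition state of the methoxy member, -0.13 e, is more negative than that at the transition state of the ethyl member, -0.06 e.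

How does the charge on C5 at the transition state go with the barrier in this pair?

In this pair the lower barrier in electronic energy above the separated molecules at ωB97M-V/def2-TZVP//B3LYP-D3(BJ)/def2-SVP in the gas phase goes with the less negative charge on C5 at the transition state.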